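Bonds to account for in `C[C:9]#[N+:2][CH-:5]/[C:7](C1CCCC1)=[N:4]/C>>C[c:9]1[n:2][cH:5][c:7](C2CCCC2)[n:4]1C`: C9-N4 is the one new bond, and no bond breaks as drawn. The rest is a reshuffling of bond orders. C9-N2 is drawn triple on the reactant side and as a ring bond on the product side. C7-N4 is drawn double and also ends as a ring bond. C5-C7 starts single and gains double-bond character.

Reading along the reactant's chain: a methyl group on C9, then N2 with the formal plus charge, then C5 with the formal minus charge and one hydrogen, then C7 with the cyclopentyl group, then N4 with its methyl group. The two ends of that chain are C9 and N4, and joining them gives a five-membered ring of C9, N2, C5, C7 and N4. The product carries no formal charges. As drawn, from left to right, this step is a ring closure of a C-imidoyl nitrile ylide to an imidazole.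

The saddle point and the minima on both sides were optimised at B3LYP-D3(BJ)/def2-SVP, and every other level here is a single point on those geometries. What I want from this step: how high is the barrier at the geometry's own level? What do the other two levels give for this saddle point? And how far does each of them sit from the first number?

Convention for these notes: the level is B3LYP-D3(BJ)/def2-SVP in the gas phase and the energies are given in electronic energy, unless something else is named; a barrier is counted from the reactant at its lowest located minimum. Closing C9-N4 faces a barrier of 1.2 kcal/mol in electronic energy above the reactant at its lowest located minimum at B3LYP-D3(BJ)/def2-SVP in the gas phase. Taking the single points one level at a time, this step has a barrier of 2.0 kcal/mol in electronic energy above the reactant at its lowest located minimum at M06-2X/6-311+G(d,p)//B3LYP-D3(BJ)/def2-SVP in the gas phase. Next comes a barrier of 1.0 kcal/mol in electronic energy above the reactant at its lowest located minimum at ωB97M-V/def2-TZVP//B3LYP-D3(BJ)/def2-SVP in the gas phase.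

Now the whole way from the ylide to the imidazole, end to end. The step comes with a -63.3 kcal/mol reaction energy in electronic energy between the separate, relaxed molecules of the two sides at B3LYP-D3(BJ)/def2-SVP in the gas phase. Next stands a -68.4 kcal/mol reaction energy in electronic energy between the separate, relaxed molecules of the two sides at M06-2X/6-311+G(d,p)//B3LYP-D3(BJ)/def2-SVP in the gas phase. Then comes a -69.3 kcal/mol reaction energy in electronic energy between the separate, relaxed molecules of the two sides at ωB97M-V/def2-TZVP//B3LYP-D3(BJ)/def2-SVP in the gas phase.

Last, the shifts of the barrier against the geometry's own level, in that same order. In electronic energy in the gas phase, the change from B3LYP-D3(BJ)/def2-SVP to M06-2X/6-311+G(d,p)//B3LYP-D3(BJ)/def2-SVP moves the barrier, counted from the reactant at its lowest located minimum, by 0.8 kcal/mol, which counts as about the same. In electronic energy in the gas phase, the change from B3LYP-D3(BJ)/def2-SVP to ωB97M-V/def2-TZVP//B3LYP-D3(BJ)/def2-SVP moves the barrier, counted from the reactant at its lowest located minimum, by 0.2 kcal/mol, which counts as about the same.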